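The ring in which the bonds change holds five atoms at the transition state, and two molecules supply them in this reaction: `COC(=O)[CH:4]=[N+:7]=[N-:2].CC[C:6](C)=[CH2:1]>>CC[C@:6]1(C)[N:2]=[N:7][C@H:4](C(=O)OC)[CH2:1]1`.

Which atoms does each molecule bring? The diazo ester `COC(=O)[CH:4]=[N+:7]=[N-:2]` brings a chain of three, C4, N7 and N2. C4 carries one hydrogen and the methyl ester group, N7 in the middle carries the formal positive charge, and N2 at the end of the chain carries the formal negative charge. The alkene `CC[C:6](C)=[CH2:1]` brings the other two, C1 and C6, the two ends of its carbon-carbon double bond. C1 is a methylene end with two hydrogens, and C6 carries a methyl group and an ethyl group.

Which new bonds close the ring? Two bonds form. C4-C1 joins the carbon bearing the ester group to the methylene end, and N2-C6 joins the terminal nitrogen to the carbon bearing the two alkyl groups. Each end of the three-atom chain thus meets one end of the alkene.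

What becomes of the bonds already present? C4-N7 drops to a single bond, and C1-C6 drops to a single bond. The two nitrogens are drawn with a double bond between them on both sides of the arrow, and the formal charges are gone from the product.

What stands at the end of the step? The product is `CC[C@:6]1(C)[N:2]=[N:7][C@H:4](C(=O)OC)[CH2:1]1`, a five-membered ring that runs C6, N2, N7, C4, C1 and back to C6. No atom leaves. C4 keeps its hydrogen and its ester group, C6 keeps its methyl and ethyl groups, and both are stereocentres as drawn.

How high is the barrier to this ring closure?

No structure was relaxed in a solvent: each number there rests on single points at the gas-phase geometries and is set against the gas phase; energies are electronic, at B3LYP-D3(BJ)/def2-SVP, the barrier counted from the complex of the two partners; 0.5 kcal/mol or less counts as about the same.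

For this step the calculation finds a barrier of 21.1 kcal/mol in the gas phase.

For acetonitrile, the conductor-like model raises the barrier by 0.5 kcal/mol; SMD raises it by 0.2 kcal/mol: both count as about the same as in the gas phase.

For toluene, the conductor-like model raises the barrier by 0.3 kcal/mol; SMD raises it by 0.2 kcal/mol: both count as about the same as in the gas phase.

Between the two solvents in the conductor-like model the barrier differs by 0.2 kcal/mol, which counts as about the same.

By charge is meant the IAO charge.

The labelled atoms are C4, N7 and N2 of the diazo ester and C1 and C6 of the alkene, and at them C4-C1 and N2-C6 form and C4-N7 and C1-C6 drop to single bonds.

Signs aside, the labelled atoms bear 0.30 e less charge at the transition state than at the reactant end of the path.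

Of every 100 steps computed alike whose labelled atoms bear over 0.10 e less charge, signs aside, at the transition state, acetonitrile in the conductor-like model lowers the barrier in 31, leaves it about the same in 36 and raises it in 33: this step is one of the 36 with about the same barrier; in SMD acetonitrile leaves this step's barrier about the same.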